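`CC(C)[N+:1](N)([O-:4])[CH3:7]`

C7-O4 is the bond to make and C7-N1 the bond to break in `CC(C)[N+:1](N)([O-:4])[CH3:7]>>CC(C)[N:1](N)[O:4][CH3:7]`.

Sorted by what happens to the bonds, this step stands with steps that start from one molecule, from a public data set, recomputed at one level, in which likewise a carbon-oxygen bond forms and a carbon-nitrogen bond breaks. Of a structure only the changing bonds, and which of them have an atom in common, decide on membership; 10 non-hydrogen atoms is the largest member's size.

What is the starting molecule? It is a neutral molecule that carries two formal charges on neighbouring atoms. N1 bears the formal positive charge and has four neighbours: an isopropyl group, an amino group, the methyl carbon C7 and O4. O4 bears the formal negative charge, and N1 is its one neighbour.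

Where does the methyl group stand at the start? C7 carries three hydrogens, and its one bond to a heavier atom is C7-N1. C7 and O4 are both attached to N1, with no bond between them as drawn.

Which atom links the two changing bonds? C7 is common to C7-O4 and C7-N1, so the methyl group passes from N1 to O4 in the same step.

What is new in the product? The new C7-O4 bond makes a methoxy group on N1. O4 now bears C7 and no formal charge. N1 now has three neighbours and no formal charge.

Measured from the minimum at the reactant end of the path, the two barriers share one level, B3LYP-D3(BJ)/def2-SVP in the gas phase, which also gave geometries and harmonic frequencies; in this class one molecule passes through the saddle point. To the electronic barrier is added the change in zero-point energy, the energy that a molecule's vibrations keep even at absolute zero. This step has an electronic barrier of 59.9 kcal/mol; with zero-point energy it stands at 57.6 kcal/mol: a correction of -2.3 kcal/mol. Counted over 137 of the class's steps, the correction has a median of -2.1 kcal/mol; the middle four fifths reach from -2.7 kcal/mol to -0.9 kcal/mol; the step told here lies inside that range. With only the electronic barrier of a further step in hand: take off 2.1 kcal/mol, keep 1.2 kcal/mol as margin; at least four of five counted steps lay inside. Tried on this step: 59.9 kcal/mol with 2.1 kcal/mol taken off comes to 57.8 kcal/mol; the calculation gives 57.6 kcal/mol: 0.2 kcal/mol off, inside the margin.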